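What sits on the reacting atoms? The reactant is `C[B:3](C)[C@H:6]1[CH:1]=[CH:5][CH:4]=[C:9]1c1ccoc1`. Its ring holds five carbons and two double bonds. The dimethylboryl group stands on C6, which also keeps one hydrogen. C6 has two ring neighbours: C1 carries a hydrogen and C9 carries the furyl group. C1 is doubly bonded to C5, and C9 is doubly bonded to C4.

Where can boron go from C6? It can go to either neighbour, and each destination has its own reaction as drawn. The shift onto the substituted carbon is `C[B:3](C)[C@H:6]1[CH:1]=[CH:5][CH:4]=[C:9]1c1ccoc1>>C[B:3](C)[C@@:9]1(c2ccoc2)[CH:6]=[CH:1][CH:5]=[CH:4]1`. The shift away from the group is `C[B:3](C)[C@H:6]1[CH:1]=[CH:5][CH:4]=[C:9]1c1ccoc1>>C[B:3](C)[C@@H:1]1[CH:6]=[C:9](c2ccoc2)[CH:4]=[CH:5]1`.

What must change on each path? On the shift onto the substituted carbon, B3-C9 forms and B3-C6 breaks. C6-C1 and C4-C5 rise to double bonds, and C9-C4 and C5-C1 drop to single bonds. On the shift away from the group, B3-C1 forms and B3-C6 breaks. C6-C9 and C5-C4 rise to double bonds, and C1-C5 and C4-C9 drop to single bonds. Boron leaves the same carbon on both paths, and the open matter is whether its destination makes any difference.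

The forecaster reasoned that a shift to C1 would leave the furyl group on a doubly bonded ring carbon and keep its conjugation. A shift to C9 would make that carbon saturated and quaternary, and the furyl group should fall out of conjugation. The forecaster argued that the less stable product would raise the transition state leading to it. Boron pressing against the furyl ring as the bond to C9 forms should add a further penalty. The forecaster expected that the shift away from the group would have the lower barrier, and that a definite gap would separate the two paths.

Barriers are counted from the reactant at its lowest located minimum; unless something else is named they are given in electronic energy, in the gas phase, at ωB97M-V/def2-TZVP//B3LYP-D3(BJ)/def2-SVP. The blind forecast that the shift away from the group path would have the lower barrier holds: the barrier in electronic energy above the reactant at its lowest located minimum at ωB97M-V/def2-TZVP//B3LYP-D3(BJ)/def2-SVP in the gas phase on the shift away from the group path, 4.1 kcal/mol, is lower than that on the shift onto the substituted carbon path, 7.9 kcal/mol. On the size of the separation, the blind forecast of 3.0 kcal/mol for the gap by which the shift away from the group path would lie below the other, both barriers taken in electronic energy above the reactant at its lowest located minimum at ωB97M-V/def2-TZVP//B3LYP-D3(BJ)/def2-SVP in the gas phase, came out 0.8 kcal/mol too small, which counts as a hit.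

What does the calculation say about the two paths side by side? The shift away from the group path is favoured over the shift onto the substituted carbon path, of the paths computed, and the barrier in electronic energy above the reactant at its lowest located minimum at ωB97M-V/def2-TZVP//B3LYP-D3(BJ)/def2-SVP in the gas phase of the shift onto the substituted carbon path lies 3.8 kcal/mol above that of the shift away from the group path.

Where do the two products sit? For the two sides of each shift, the reaction energy in electronic energy between the separate, relaxed molecules of the two sides at ωB97M-V/def2-TZVP//B3LYP-D3(BJ)/def2-SVP in the gas phase on the shift away from the group path, 1.3 kcal/mol, is lower than that on the shift onto the substituted carbon path, 5.8 kcal/mol.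

What has happened to the bonds at each saddle point? Bond orders are Wiberg bond orders in the IAO basis, at B3LYP-D3(BJ)/def2-SVP. B3-C1 has covered 62% of the way to its product bond order at the transition state of the shift away from the group path, and B3-C6 has covered 52% of the way to its product bond order. On the other path, B3-C9 has covered 69% of the way to its product bond order at the transition state of the shift onto the substituted carbon path, and B3-C6 has covered 61% of the way to its product bond order.

Has the departing bond gone equally far on both paths? The share of its change in bond order that B3-C6 has made at the transition state of the shift onto the substituted carbon path, 61%, is larger than that at the transition state of the shift away from the group path, 52%. And what of the two bonds as a pair? The mean share of their change in bond order that the two forming and breaking bonds have made at the transition state of the shift onto the substituted carbon path, 65%, is larger than that at the transition state of the shift away from the group path, 57%.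

Where does that place each saddle point along its path? The transition state of the shift away from the group path is central, whereas the transition state of the shift onto the substituted carbon path is late.

How evenly do the changing bonds move on each path? The synchronicity at the transition state of the shift away from the group path, 0.91, and that at the transition state of the shift onto the substituted carbon path, 0.94, are about the same.

One question remains for a sceptic: how do the two barriers stand with the functional used for the geometries? The barrier in electronic energy above the reactant at its lowest located minimum at B3LYP-D3(BJ)/def2-SVP in the gas phase on the shift onto the substituted carbon path, 10.0 kcal/mol, is higher than that on the shift away from the group path, 4.7 kcal/mol.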